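`C/[N:9]=[C:1](C(F)(F)F)/[CH:2]=[CH:5]\[O:4][Si:6](C)(C)C`

A trimethylsilyl group sits on the oxygen O4 in the reactant, `C/[N:9]=[C:1](C(F)(F)F)/[CH:2]=[CH:5]\[O:4][Si:6](C)(C)C`, and a methyl group sits on the imine nitrogen N9, with a trifluoromethyl group on the adjacent carbon C1. The product is `C[N:9](/[C:1](C(F)(F)F)=[CH:2]\[CH:5]=[O:4])[Si:6](C)(C)C`. As drawn, from left to right, this step is a 1,5-shift of a silyl group from oxygen to nitrogen. The reactant is one open-chain molecule with an imine at the N9 end and a silyl enol ether at the O4 end. The product is an open-chain isomer of it, with an aldehyde at the O4 end and a silylated enamine at the N9 end. New on the product side is N9-Si6, the bond that places Si6 on the nitrogen next to its methyl group. Gone is O4-Si6, and O4 is left bonded to C5 alone. Along the chain, C5-O4 rises to a double bond and C2-C5 drops to a single bond. C5 is the aldehyde carbon on the product side. At the other end, C1-C2 rises to a double bond and N9-C1 drops to a single bond. C1 is then an alkene carbon that bears the trifluoromethyl group and the nitrogen. N9 has three single bonds on the product side, one of them to Si6. Neither side carries a formal charge. The level is B3LYP-D3(BJ)/def2-SVP in the gas phase, for geometries and harmonic frequencies too; each reaction energy is the difference between the reactant and the product, each at its lowest located minimum: what the product side has, less what the reactant side has; in this class one molecule becomes another. This step has an electronic reaction energy of 0.3 kcal/mol; with zero-point energy it stands at 0.8 kcal/mol: a correction of +0.5 kcal/mol. Every vibration keeps some energy even at absolute zero, its zero-point energy; no molecule is gained or lost here, so the correction reflects stiffer or softer vibrations, not more or fewer of them. For the 14,077 computed steps of whatever class in which one molecule becomes another, the largest with 26 non-hydrogen atoms, 0.0 kcal/mol is the median correction, and from -0.9 kcal/mol to +1.8 kcal/mol lie four in five; so a step of no known class is estimated by its electronic reaction energy unchanged, with 1.8 kcal/mol as the margin. For the 66 steps counted in this class alone the correction has a median of +0.7 kcal/mol and spans +0.3 kcal/mol to +1.0 kcal/mol in four cases of five; the step told here stands inside that range. The finer rule puts the reaction energy with zero-point energy of a further step of the class at its electronic reaction energy plus 0.7 kcal/mol, margin 0.4 kcal/mol, that range's farthest reach from its median; what the margin covers is the correction's spread, not the error of a reaction energy. Worked on this step, the rule by the count of molecules keeps 0.3 kcal/mol; computed: 0.8 kcal/mol; 0.5 kcal/mol apart, inside the count's margin of 1.8 kcal/mol. By the class's rule the estimate is 0.3 kcal/mol plus 0.7 kcal/mol, or 1.0 kcal/mol: a gap of 0.2 kcal/mol to the computed 0.8 kcal/mol, inside that rule's margin of 0.4 kcal/mol; the nearer estimate is the class's.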